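The cyclohexyl group, the difluorophenyl amide arm and the tertiary amide nitrogen stay the same on both sides of the step. Here is the molecule, drawn once for start and end alike: `O=C(CN(C1CCCCC1)[C:6](=O)[CH:4]1[CH2:5][CH2:1][O:2][CH2:3][CH2:7]1)Nc1cc(F)cc(F)c1`. No bond forms or breaks: this is a tetrahydropyran ring moving out of its chair. The moving part is the six-membered ring C5-C1-O2-C3-C7-C4, with O2 across from C4 and the amide carbon C6 attached to C4. Structures and energies stem from OrbMol v2 (a neural network potential). The nitrogen on C6 carries the cyclohexyl group and the arm that ends in the difluorophenyl amide. In the chair, C6 on C4 is equatorial.

The forecaster looked at O2 across from C4 and reasoned that its shorter carbon–oxygen bonds and missing hydrogens eased the eclipsing, while stiffer torsions about those bonds pushed back, leaving a profile close to that of the parent ring. The amide on C4 looked comfortable at the start, and the forecaster pictured it swinging toward an isoclinal position as the ring passed over the top of the climb. That swing was thought to bring mild contact with the ring hydrogens on C5 and C7, a cost that rotation about C4-C6 was able to relieve. At the far end the forecaster placed the substituent on a pseudo-equatorial site, with only a small penalty. The remote difluorophenyl and cyclohexyl groups were judged to stay clear of the ring. Shifts in dispersion contact or weak hydrogen bonding to O2 were taken to offset most of what steric cost remained. The forecaster therefore settled on values near the parent ring, with the barrier raised a little.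

Now for the calculation, followed along the path of the ring. The two minima are a chair and a twist-boat. In the chair the total pucker of the ring is 0.57 Å, at the saddle point 0.60 Å, in the twist-boat 0.79 Å. The potential was fitted to ωB97M-V/def2-TZVPD. Read each figure that follows for the whole molecule, with the amide, its arm and the cyclohexyl group all attached. The measure is gas-phase electronic energy, from the starting minimum. The climb from the chair meets a 10.1 kcal/mol barrier. The path began from one starting conformer. The forecast of 10.8 kcal/mol for the barrier proved 0.7 kcal/mol too high. The step ends 4.6 kcal/mol above its start. The guess for end minus start, 5.6 kcal/mol, proved 1.0 kcal/mol too high. Starting from the twist-boat, the ring faces a barrier of 5.5 kcal/mol for the way back. The inverted chair lies beyond this step and was not calculated.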